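Two molecules stand on the left, a benzene ring carrying an alkyne and a small sulfur compound, and one stands on the right: `COc1ccc([C:3]#[CH:4])cc1.C[S:8][OH:5]>>COc1ccc([C:3](=[CH2:4])[S@@:8](C)=[O:5])cc1`. As drawn, from left to right, this step is a syn addition of a sulfenic acid to an alkyne over five centres, giving the vinyl sulfoxide. In the alkyne, C3 carries the benzene ring and C4 carries one hydrogen. A methoxy group sits on the ring, para to C3. In the sulfenic acid, S8 carries a methyl group and O5, and O5 carries H5. Two bonds form and one breaks. O5-H5 breaks, and H5 ends up on C4 as C4-H5 forms at the alkyne end that carries the hydrogen. C3-S8 forms at the alkyne end that carries the ring. C4-C3 is drawn as a triple bond on the left and as a double bond on the right. In the vinyl sulfoxide, C4 is a methylene end with two hydrogens, C3 bears the ring and S8, and S8 bears the methyl group and a double bond to O5, with its configuration as drawn. One level throughout, B3LYP-D3(BJ)/def2-SVP, gas phase, geometries and harmonic frequencies included; in this class two molecules meet at the saddle point; each barrier is taken from the separated molecules. No vibration is ever at rest; what all of them keep at absolute zero is the zero-point energy, and its change enters the barrier. A barrier of 4.4 kcal/mol with zero-point energy stands beside this step's electronic barrier of 6.3 kcal/mol: the correction is -1.9 kcal/mol. In the 338 steps counted for this class the median correction is -1.3 kcal/mol, four in five from -1.6 kcal/mol to -0.7 kcal/mol; this step's correction lies under that range. With only the electronic barrier of a further step in hand: take off 1.3 kcal/mol, keep 0.6 kcal/mol as margin; at least four of five counted steps lay inside. For this step the median correction gives 5.0 kcal/mol, the computed barrier 4.4 kcal/mol: a gap of 0.6 kcal/mol, inside the margin; the margin is the longer of that range's two sides from the median, so a step beyond the end nearer the median can still lie inside it.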